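Two reactions: the (trimethylsilyl)methyl member, `CO[C:6](=[O:9])[CH-:5][N+:3]#[C:7]C[Si](C)(C)C>>CO[c:6]1[o:9][c:7](C[Si](C)(C)C)[n:3][cH:5]1`, and the 4-fluorophenyl member, `CO[C:6](=[O:9])[CH-:5][N+:3]#[C:7]c1ccc(F)cc1>>CO[c:6]1[o:9][c:7](-c2ccc(F)cc2)[n:3][cH:5]1`.

One class holds both reactions shown: taken from left to right as drawn, either one is a ring closure of a C-acyl nitrile ylide to an oxazole.

The single change between the two structures is the group on C7: a (trimethylsilyl)methyl group in one member, a 4-fluorophenyl group in the other. On the left-hand side of each reaction stands an open chain, the ylide. Its ester carbon C6 carries the carbonyl oxygen O9 and is joined to C5, which bears one hydrogen and the negative formal charge. C5 is bonded to N3, which bears the positive formal charge and a triple bond to C7. On the right-hand side stands a neutral oxazole, a five-membered ring. The ring holds, in sequence, C5, C6, O9, C7 and N3. The one new bond is C7-O9, and it closes the ring. None of the bonded atom pairs loses its bond outright. With the ring written in alternating bonds, C6-O9 drops to a single bond, C5-C6 rises to a double bond, and C7-N3, triple on the left, is a double bond. In both members the changed group sits directly on C7, an atom whose bonds change: on the left at the end of the chain, on the right on the ring carbon between O9 and N3. The (trimethylsilyl)methyl group is attached there through its methylene carbon, the 4-fluorophenyl group through a carbon of its benzene ring.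

Both reaction energies are defined alike: the difference between the reactant and the product, each at its lowest located minimum, with the left-hand side subtracted; neither the kind of energy nor the medium changes: each number is an electronic reaction energy in the gas phase; the same structures, those optimised at B3LYP-D3(BJ)/def2-SVP, are used at both levels; lower means further towards the negative; at 1.0 kcal/mol or less apart, two reaction energies are too close to call.

For the reaction energy at B3LYP-D3(BJ)/def2-SVP the calculation returns -15.3 kcal/mol for the (trimethylsilyl)methyl member and -24.0 kcal/mol for the 4-fluorophenyl member: the 4-fluorophenyl member is lower in reaction energy by 8.7 kcal/mol.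

At B3LYP-D3(BJ)/def2-TZVP the (trimethylsilyl)methyl member shows a reaction energy of -14.3 kcal/mol, the 4-fluorophenyl member one of -21.1 kcal/mol, so that the 4-fluorophenyl member lies 6.8 kcal/mol lower.

Subtracting the (trimethylsilyl)methyl member's reaction energy from the 4-fluorophenyl member's gives the energy of a formal exchange: the 4-fluorophenyl member's reaction forwards, the (trimethylsilyl)methyl member's backwards.

The step from B3LYP-D3(BJ)/def2-SVP to B3LYP-D3(BJ)/def2-TZVP changes the reaction energy of the (trimethylsilyl)methyl member by +1.0 kcal/mol and that of the 4-fluorophenyl member by +2.9 kcal/mol; the difference reads -8.7 kcal/mol at B3LYP-D3(BJ)/def2-SVP and -6.8 kcal/mol at B3LYP-D3(BJ)/def2-TZVP and so changes by 1.9 kcal/mol.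

In this class, where 40 pairs of 41 reactions are counted, 0.4 kcal/mol is the median size of a difference's change, 2.2 kcal/mol that of a reaction energy's shift; in eight pairs out of ten the change is 0.7 kcal/mol or less; a lower member can be named at B3LYP-D3(BJ)/def2-SVP in 29 pairs: at B3LYP-D3(BJ)/def2-TZVP the same member is lower in 28, the other in none, and the call is too close in 1; this pair was itself counted for the class.

For a pair of the class that was not counted, the difference at B3LYP-D3(BJ)/def2-TZVP can be put equal to the one at B3LYP-D3(BJ)/def2-SVP, a rule that is off by 0.7 kcal/mol or less eight times out of ten; of the 29 ranked pairs the ranking survives in 28; one reaction energy alone shifts by 2.2 kcal/mol in the median, at least double the 0.4 kcal/mol of a difference; agreement between the two settings is counted; the accuracy of either level is a separate matter.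

Held against that rule, this pair's difference changes by 1.9 kcal/mol, outside the rule's 0.7 kcal/mol; the ranking is the same both times: the 4-fluorophenyl member lies lower at B3LYP-D3(BJ)/def2-SVP and at B3LYP-D3(BJ)/def2-TZVP.

How often such an estimate holds was counted on some computed cases of the class; for further cases it may hold less often.

On the same geometries the more reliable ωB97M-V/def2-TZVP gives reaction energies of -24.0 kcal/mol for the (trimethylsilyl)methyl member and -30.7 kcal/mol for the 4-fluorophenyl member.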